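What could the forecaster see, and what not? It could see the structures and the bonds that change, and it could name the level and the medium of the work ahead. It could see no energy, no length and no charge from any calculation.

The step as drawn is `C/[N+:7]([CH2-:3])=[CH:1]/[C:2](C)=O.CC(=O)[C:9](C)=[CH2:6]>>CC(=O)[C@:9]1(C)[C@@H:1]([C:2](C)=O)[N:7](C)[CH2:3][CH2:6]1`. The step drawn here, read from left to right, is a 1,3-dipolar cycloaddition of an azomethine ylide to an alkene. Partner A is `[CH2-:3]/[N+:7](C)=[CH:1]\[C:2](C)=O`, which bears C1, C2, C3 and N7, and partner B is `[CH2:6]=[C:9](C)C(C)=O`, which bears C6 and C9.

What can be read off these drawings? C1 carries an acetyl group and is bonded to N7, and N7 also bears the bare methylene end C3. C9 carries a methyl group and an acetyl group, and its double bond runs to the terminal methylene C6. Two bonds form, C1-C9 and C3-C6. The drawn product holds a five-membered ring.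

Which new bond should be short at the transition state? The forecaster reasoned that C3 and C6 would meet easily, both being bare methylene ends with the larger orbital coefficients. It expected a short C3-C6. The forecaster argued that C1-C9 should stay long, since it would join two substituted carbons.

How high should the climb be? The forecaster reasoned that no bond would break, so the cost should lie in distorting both partners toward each other. The acetyl group on C1 should stabilize the ylide and slightly raise the barrier, while the acetyl group on the alkene should make that alkene a good partner. The forecaster inferred a figure for the barrier from these points.

What look should the transition state have? The forecaster concluded that it would be early, since the ring would still be open and the bonds long.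

Now the climb itself. Unless something else is named, barriers are counted from the complex of the two partners and given in free energy (harmonic, 1 atm), in the gas phase, at PBE0-D3(BJ)/def2-TZVP//B3LYP-D3(BJ)/def2-SVP. The calculation arrives at a 4.9 kcal/mol barrier in free energy (harmonic, 1 atm) above the complex of the two partners at PBE0-D3(BJ)/def2-TZVP//B3LYP-D3(BJ)/def2-SVP in the gas phase. The blind forecast of 16.0 kcal/mol for the barrier in free energy (harmonic, 1 atm) above the complex of the two partners at PBE0-D3(BJ)/def2-TZVP//B3LYP-D3(BJ)/def2-SVP in the gas phase lies 11.1 kcal/mol over the calculated value.

What does reshaping cost each partner? The electronic distortion energy of partner A at B3LYP-D3(BJ)/def2-SVP in the gas phase, 6.3 kcal/mol, is smaller than that of partner B, 8.3 kcal/mol. Against that cost stands an electronic interaction energy of -23.3 kcal/mol between the two distorted partners at the transition state at B3LYP-D3(BJ)/def2-SVP in the gas phase.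

And where does the path end? Beyond the saddle point comes a reaction energy that comes to -32.0 kcal/mol in free energy (harmonic, 1 atm) between the minima at the two ends of the path at PBE0-D3(BJ)/def2-TZVP//B3LYP-D3(BJ)/def2-SVP in the gas phase.

The lengths are next. The finished ring serves as the yardstick, with C3-C6 measuring 1.55 Å at the product end of the path and C1-C9 measuring 1.58 Å. The optimised saddle point has C3-C6 measuring 2.19 Å at the transition state. The forecast of 2.15 Å for C3-C6 is 0.04 Å shorter than the calculated value and counts as a hit. For the other forming bond, the same structure shows C1-C9 measuring 2.87 Å. The forecast of 2.60 Å for C1-C9 is 0.27 Å shorter than the calculated value.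

Which way does charge pass between the partners? By bond order is meant the Wiberg bond order in the IAO basis, by charge the IAO charge, at B3LYP-D3(BJ)/def2-SVP. Among the frontier orbitals, the gap from the HOMO of partner B to the LUMO of partner A at B3LYP-D3(BJ)/def2-SVP, 5.6 eV, is larger than the gap from the HOMO of partner A to the LUMO of partner B at B3LYP-D3(BJ)/def2-SVP, 3.7 eV. On the side of the charges, partner A has given up 0.14 e of charge at the transition state, and partner B has taken up 0.14 e of charge at the transition state.

How far have the two new bonds come? The motion across the saddle point comes with a single imaginary frequency of 265i cm-1. Of the stretching of the two forming bonds in the imaginary mode, C3-C6 makes up 90%. The bonding at that point shows a bond order of 0.35 for C3-C6 at the transition state and a bond order of 0.10 for C1-C9. Measured along the path, C3-C6 has made 33% of its change in bond order, and C1-C9 has made 10% of its change in bond order. On average the two forming bonds stand at 22% of their change in bond order. The blind forecast that the transition state would be early holds: the saddle point is early.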